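Groups on the reacting atoms, straight from the drawing of this step: `[H]/N=[CH:3]\[NH:6]/[C:8](N)=[C:7](\C)N>>[H]/N=[CH:3]\[C:7](C)(N)/[C:8](N)=[N:6]/[H]`. The steps of its class are taken from two public data sets and computed anew: those in which the same pattern of bonds between the same elements forms, breaks and changes in order. The reactant is an open chain with no ring, a carbon-carbon double bond at one end and a carbon-nitrogen double bond at the other. C7 is one alkene carbon: it carries a methyl group and an amino group, and its double bond goes to C8. C8 is the other alkene carbon: it carries a second amino group and N6. C7 has no hydrogen on it, and neither does C8. N6 is a nitrogen with one hydrogen, bonded to C8 on one side and to C3 on the other. C3 carries one hydrogen, and besides N6 its partner is an imine nitrogen, double-bonded to it and bearing a hydrogen of its own. That imine unit stands the same on both sides of the arrow. In this step C3 changes partner, from nitrogen to carbon. C7-C3 forms and N6-C3 breaks. N6-C8 rises to a double bond and C8-C7 drops to a single bond. At the saddle point the reacting atoms C3, N6, C8 and C7 form a ring of four atoms. New in the product, `[H]/N=[CH:3]\[C:7](C)(N)/[C:8](N)=[N:6]/[H]`, are the C7-C3 bond and the double bond between C8 and N6: C7 now bears four substituents, namely methyl, amino, C3 and C8, C8 bears its amino group, and N6 bears its hydrogen. Geometries from B3LYP-D3(BJ)/def2-SVP; on them electronic energies in the gas phase, barriers from the minimum at the reactant end of the path. This step's barrier reads 57.7 kcal/mol at M06-2X/def2-TZVP and 56.0 kcal/mol at ωB97M-V/def2-TZVP, a move by -1.7 kcal/mol. Eight of ten of the 196 steps of its class computed alike show a move between -2.2 kcal/mol and 0.0 kcal/mol, with a median of -1.6 kcal/mol: this step lies inside that span. Add the class's median to a barrier at M06-2X/def2-TZVP: in eight of ten or more of these steps the sum lay within 1.6 kcal/mol of the barrier at ωB97M-V/def2-TZVP; on a next step of the class allow for as much. For this step too the sum came within the allowance: 56.1 kcal/mol, 0.1 kcal/mol from its barrier at ωB97M-V/def2-TZVP; with nothing added the two barriers lie 1.7 kcal/mol apart; this step is itself among the 196 steps counted.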